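Let us start with what the forecaster had on the desk, and what it lacked. It had the two drawn molecules, the product, the list of bonds that change, and the method and the medium. It had no energy, no length and no bond order from any calculation. You are in the same position for the next few minutes, so look at the drawing with me: `N/[N:1]=[NH+:8]/[CH2-:3].C=[CH2:5]>>C=[CH:5][N:1](N)[NH:8][CH3:3]`.

To fix the names, partner A is `[CH2-:3]/[NH+:8]=[N:1]/N`, which bears N1, C3 and N8, and partner B is `C=[CH2:5]`, which bears C5 and H5. What has to happen? C3-H5 forms, N1-C5 forms, and C5-H5 breaks. C3 carries a formal negative charge and N8 a formal positive one, and N1 bears an amino group. In the product `C=[CH:5][N:1](N)[NH:8][CH3:3]` C3 is a methyl carbon and a vinyl group stands on N1. At the saddle point the reacting atoms C3, N8, N1, C5 and H5 make a ring of five.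

How did the forecaster get from there to a barrier? The forecaster reasoned that the hydrogen to be moved is vinylic and should be hard to take away. It reasoned that the small ring would force the hydrogen along a bent route. The forecaster thought that an alkene without any substituent would offer no help. On the other side, the forecaster judged C3 to be a very strong base, and it thought that the amino group would make N1 nucleophilic enough to attack C5. The barrier was expected to be above that of a cycloaddition of the same dipole, yet it was expected to remain passable.

And the geometry? The forecaster pictured the hydrogen transfer running ahead of the bond from nitrogen to carbon. The new bond to hydrogen should then be stretched only moderately, while the bond from N1 to C5 was expected to remain long. The saddle point was expected to lie near the middle of the path.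

Now to the calculation, and lengths come before energies. At the optimised saddle point you find C3-H5 at 1.51 Å at the transition state. The forecast of 1.40 Å for C3-H5 came out 0.11 Å too short, which counts as a hit. The other new bond appears as N1-C5 at 1.94 Å. For that distance, the forecast of 2.05 Å for N1-C5 came out 0.11 Å too long, which counts as a hit. The bond being given up stands as C5-H5 at 1.29 Å, to be set beside C5-H5 at 1.09 Å at the reactant end of the path.

How far have the bonds come? A word on conventions is needed here: the bond orders are of Wiberg's kind, in the IAO basis and the charges are IAO charges, at B3LYP-D3(BJ)/def2-SVP. For the hydrogen's new bond, C3-H5 stands at 40% of its change in bond order at the transition state; for the bond to nitrogen, N1-C5 stands at 49% of its change in bond order. For the old bond to hydrogen, C5-H5 stands at 40% of its change in bond order. By this measure N1-C5 leads, so the forecaster's guess that the hydrogen transfer would run ahead does not hold. You can also note that on average the three forming and breaking bonds stand at 43% of their change in bond order, and the calculation assigns a synchronicity of 0.93 at the transition state. On the place of the saddle point along the path, the blind forecast that the transition state would be central holds: the transition state is central.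

How high is the climb? Before any energy, the convention: energies are given in electronic energy at M06-2X/def2-TZVP//B3LYP-D3(BJ)/def2-SVP in the gas phase, unless something else is named, and a barrier is counted from the complex of the two partners. Look at the two partners one by one. The 28.0 kcal/mol of electronic energy to distort partner A, the 23.5 kcal/mol of electronic energy to distort partner B and the electronic interaction energy of -20.2 kcal/mol between them add up to the barrier of 31.3 kcal/mol in electronic energy above the separated molecules at B3LYP-D3(BJ)/def2-SVP in the gas phase. Across the whole step the calculation finds a -25.5 kcal/mol reaction energy in electronic energy between the minima at the two ends of the path at M06-2X/def2-TZVP//B3LYP-D3(BJ)/def2-SVP in the gas phase. From the complex, the saddle point is reached over a barrier of 40.5 kcal/mol in electronic energy above the complex of the two partners at M06-2X/def2-TZVP//B3LYP-D3(BJ)/def2-SVP in the gas phase. Set against that value, the blind forecast of 30.0 kcal/mol for the barrier in electronic energy above the complex of the two partners at M06-2X/def2-TZVP//B3LYP-D3(BJ)/def2-SVP in the gas phase came out 10.5 kcal/mol too low.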